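The reactant `[H]/[N:1]=[CH:8]/[C:2](C)(N)[OH:5]` is an open chain. An imine nitrogen, N1, is doubly bonded to C8, and C8 is joined to the quaternary carbon C2. That carbon bears a methyl group, an amino group and the hydroxyl oxygen O5. The product `C[C:2]1(N)[NH:1][CH:8]1[OH:5]` is a three-membered ring built from C2, N1 and C8, with the hydroxyl group now standing on C8 and the methyl and amino groups left where they were on C2.

Reading one drawing against the other gives the list of changes. C2-N1 forms, and this is the bond that closes the ring. C8-O5 forms, while C2-O5 breaks, so the hydroxyl group moves from one carbon to its neighbour. C8-N1 drops to a single bond. The hydrogen on O5 stays on O5, and the hydrogen on N1 stays on N1. The reacting atoms N1, C8, C2 and O5 form a ring of four atoms at the transition state.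

How much energy does this rearrangement ask for? On the convention, what follows is electronic energy at ωB97M-V/def2-TZVP on geometries from B3LYP-D3(BJ)/def2-SVP in the gas phase wherever nothing else is named, with each barrier counted from the minimum at the reactant end of the path. For this reaction the calculation finds a barrier of 49.3 kcal/mol in electronic energy above the minimum at the reactant end of the path at ωB97M-V/def2-TZVP//B3LYP-D3(BJ)/def2-SVP in the gas phase. Product and reactant are separated by a reaction energy of 14.2 kcal/mol in electronic energy between the minima at the two ends of the path at ωB97M-V/def2-TZVP//B3LYP-D3(BJ)/def2-SVP in the gas phase.

What could have been said of this barrier beforehand, from related reactions alone? That question needs a reference set, and its definition has to be stated exactly.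

What makes these reactions one class: C2-N1 and C8-O5 form, C2-O5 breaks, and C8-N1 changes its bond order; one reactant molecule; the RGD1 data set, computed anew at B3LYP-D3(BJ)/def2-SVP. Nothing else is shared by rule. The numbers of the class are counted over 47 of the reactions of this class from the RGD1 data set that we have computed anew, each with a path of our own that joins its two ends.

Over this set the anchor is a median barrier of the class of 63.2 kcal/mol in electronic energy above the minimum at the reactant end of the path. The upper part of the distribution is marked by a 90th-percentile barrier of the class of 82.3 kcal/mol. The corresponding thermochemistry is a median reaction energy of the class of 21.1 kcal/mol in electronic energy.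

How does the card do when it is applied to the present case? Here the class card's estimate of 64.5 kcal/mol for the barrier in electronic energy above the minimum at the reactant end of the path at ωB97M-V/def2-TZVP//B3LYP-D3(BJ)/def2-SVP in the gas phase, made without this reaction, came out 15.2 kcal/mol too high. How reliable is such a number within the set itself? The test by omission yields a mean absolute error of 12.3 kcal/mol for the card's own estimate of the barrier in electronic energy (the median of the other members), each member left out in turn, and for 2% of the members the left-out estimate lies within two kcal/mol of the calculated barrier.

The geometry of the saddle point can be put to the same test, bond by bond. Among the transition states of the set the calculations give a median C2-O5 length of 2.18 Å at the transition states of the class and a 90th-percentile C8-O5 length of 2.02 Å. The optimised saddle point of this reaction has C2-N1 at 2.34 Å and C8-O5 at 1.63 Å and C2-O5 at 2.19 Å at the transition state. For the ring-closing bond, the class card's estimate of 2.18 Å for C2-N1 at the transition state, made without this reaction, came out 0.16 Å too short. For the new bond to oxygen, the class card's estimate of 1.72 Å for C8-O5 at the transition state, made without this reaction, came out 0.09 Å too long. For the bond that is given up, the class card's estimate of 2.17 Å for C2-O5 at the transition state, made without this reaction, came out 0.02 Å too short. Of the two contacts of the migrating oxygen, C8-O5 at the transition state, 1.63 Å, is shorter than C2-O5, 2.19 Å.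

Which of the three changes has come furthest at this point? To fix terms, bond orders are Wiberg bond orders in the IAO basis, at B3LYP-D3(BJ)/def2-SVP. By that measure C2-O5 is further along than C8-O5 at the transition state, and C8-O5 is further along than C2-N1 at the transition state. As for its place along the path, the saddle point is central.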